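In `[CH:5]#[N+:7][CH2-:1].COC[CH:9]=[CH2:6]>>COC[C@@H:9]1[CH2:1][N:7]=[CH:5][CH2:6]1`, a methoxymethyl group sits on C9, while C1, C5 and C6 carry hydrogens alone. As drawn, from left to right, this step is a 1,3-dipolar cycloaddition of a nitrile ylide to an alkene.

What is the first molecule? The nitrile ylide `[CH:5]#[N+:7][CH2-:1]` is an open chain of three heavy atoms. C5 bears one hydrogen and is joined by a triple bond to N7, and N7 is joined by a single bond to C1, a methylene carbon. N7 carries the formal positive charge and C1 the formal negative charge. Hydrogen is all that either end of the chain bears.

What is the second? The alkene `COC[CH:9]=[CH2:6]` has its double bond between C6 and C9. C6 is a terminal methylene end. C9 bears one hydrogen and the methoxymethyl group, in which one carbon separates C9 from the ether oxygen, and that oxygen carries a methyl group.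

Which bonds change? Two bonds form, each joining one end of the chain to one alkene carbon. C5-C6 forms between the end of the chain that bears one hydrogen and the terminal carbon of the alkene. C1-C9 forms between the methylene end of the chain and the alkene carbon that bears the substituent. C6-C9 drops to a single bond, and C5-N7 drops from a triple to a double bond.

What is new in the product `COC[C@@H:9]1[CH2:1][N:7]=[CH:5][CH2:6]1`? It has a five-membered ring of C1, N7, C5, C6 and C9. The ring holds one carbon-nitrogen double bond, and the product is drawn with no formal charges. C9 is now a stereocentre, bearing the methoxymethyl group, one hydrogen and two ring carbons.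

Counted from the separated molecules: electronic energies, gas phase, geometries from B3LYP-D3(BJ)/def2-SVP throughout. This step's barrier is 4.0 kcal/mol at B3LYP-D3(BJ)/def2-SVP and 6.0 kcal/mol at B3LYP-D3(BJ)/def2-TZVP: it moves by +2.0 kcal/mol. For that change the class's median is +1.8 kcal/mol over 104 steps computed alike; eight of ten lie between +1.4 kcal/mol and +2.2 kcal/mol; this step lies inside that span. A next step of this class computed alike: its barrier at B3LYP-D3(BJ)/def2-SVP plus the class's median, give or take 0.4 kcal/mol, is what to expect at B3LYP-D3(BJ)/def2-TZVP: it held in eight of ten or more of these steps. On this step itself 4.0 kcal/mol with the median added gives 5.8 kcal/mol, 0.2 kcal/mol from the 6.0 kcal/mol at B3LYP-D3(BJ)/def2-TZVP: within that allowance; with nothing added the two barriers lie 2.0 kcal/mol apart; this step is one of the 104 steps counted.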